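How high is the barrier of this step in two kinds of calculation, and what do I allow for on a next step of its kind? Begin with the groups on the reacting atoms in `O=[CH:3][O:2][C:5](=O)[CH:4]=O>>O=[C:5]=[O:2].O=[CH:3][CH:4]=O`. The class of this step gathers steps that start from one molecule, drawn from two public data sets and recomputed alike, in each of which, as here, a carbon-carbon bond forms, a carbon-carbon bond breaks, a carbon-oxygen bond breaks and a carbon-oxygen single bond becomes a double bond. Membership goes by the changing bonds and by which of them share an atom, not by what else the molecule bears; the largest member has 10 non-hydrogen atoms. The reactant is an anhydride, with O2 bridging two carbonyl carbons. C3 is a formyl carbon: it bears a hydrogen and a doubly bonded oxygen besides O2. C5 bears a doubly bonded oxygen besides O2 and is joined to C4. C4 is an aldehyde carbon, with a hydrogen and a doubly bonded oxygen of its own. C3 and C4 stand apart in the reactant, with O2 and C5 between them. C5-C4 breaks, C3-O2 breaks, C3-C4 forms, and C5-O2 rises to a double bond. At the saddle point C3, O2, C5 and C4 stand in a ring of four atoms. The new C3-C4 bond links two aldehyde carbons in glyoxal, and C5, now bearing two doubly bonded oxygens and nothing else, is the carbon of carbon dioxide. Counted from the minimum at the reactant end of the path: electronic energies, gas phase, geometries from B3LYP-D3(BJ)/def2-SVP throughout. From B3LYP/def2-SVP to B3LYP-D3(BJ)/def2-SVP this step's barrier goes from 59.9 kcal/mol to 59.4 kcal/mol: by -0.5 kcal/mol. Eight of ten of the 107 steps of its class computed alike show a move between -2.2 kcal/mol and -0.3 kcal/mol, with a median of -1.2 kcal/mol: this step lies inside that span. For a next step computed alike expect the barrier at B3LYP-D3(BJ)/def2-SVP within 1.0 kcal/mol of its barrier at B3LYP/def2-SVP plus the class's median: in the class itself that held for eight of ten or more of the steps. If nothing is added, this step's barrier at B3LYP/def2-SVP is 0.5 kcal/mol off the one at B3LYP-D3(BJ)/def2-SVP; with the median added the sum reads 58.7 kcal/mol and misses by 0.7 kcal/mol: within the allowance; on this step the median added makes the miss larger, not smaller. This step is itself among the 107 steps counted.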